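Can you walk me through this step, `Fc1ccc([SiH2:7][CH2:2][C:9]#[N:8])cc1>>Fc1ccc([SiH2:7][N:8]=[C:9]=[CH2:2])cc1`, and tell me how high its barrier is?

Happily, and we will go slowly. Start with what is drawn. On the left, Si7 carries two hydrogens and a benzene ring with fluorine para to silicon, and it is joined to the methylene carbon C2. Next to C2 stands C9, the carbon of the cyano group, and C9 is triply bonded to N8. On the right, Si7 sits on N8, and C2 has become a methylene end doubly bonded to C9. So Si7-N8 forms and Si7-C2 breaks. C2-C9 rises to a double bond, and C9-N8 is drawn triple on the left and double on the right.

The step drawn here, read from left to right, is a 1,3 shift of silicon from carbon to nitrogen in alpha-silyl nitriles.

Now think about what these structures suggested to a forecaster who had seen no numbers. The forecaster pictured silicon bridging C2 and N8 in a single migration, and it concluded that the path would run in one stage. It reasoned that silicon should tolerate a bridged arrangement. It argued that bending the linear nitrile and weakening the silicon-carbon bond would still cost energy, and it guessed a figure for the barrier from those costs. It reasoned that N8 would start far from Si7 along the nitrile axis, so Si7-C2 should change before Si7-N8. It thought the two ends of the path would lie close in energy, so the transition state should sit near the middle.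

Let us walk the path. For the numbers that come, what follows is electronic energy at B3LYP-D3(BJ)/def2-SVP in the gas phase wherever nothing else is named, with each barrier counted from the minimum at the reactant end of the path. The charges are IAO charges and the bond orders are of Wiberg's kind, in the IAO basis.

Keep your eye on Si7 and the two atoms it moves between, C2 and N8. At 24% of the stretch of the path in which the bonds change the electronic energy at B3LYP-D3(BJ)/def2-SVP in the gas phase is 46.3 kcal/mol above the minimum at the reactant end of the path, with Si7-N8 at 2.44 Å (bond order 0.10), Si7-C2 at 2.19 Å (0.51).

Where does the transition state lie? The transition state comes at 37% of the stretch of the path in which the bonds change. The blind forecast that the transition state would be central holds: judged by how far the bond changes have come at the transition state, 49% on average (under 40% early, over 60% late), the transition state is central; the per cent of the stretch says where it lies on the way, which is another measure.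

Now for the height you asked about. The climb to the transition state comes out as a barrier of 50.3 kcal/mol in electronic energy above the minimum at the reactant end of the path at ωB97M-V/def2-TZVP//B3LYP-D3(BJ)/def2-SVP in the gas phase. The path's own barrier is a barrier of 53.3 kcal/mol in electronic energy above the minimum at the reactant end of the path at B3LYP-D3(BJ)/def2-SVP in the gas phase. The blind forecast of 38.0 kcal/mol for the barrier in electronic energy above the minimum at the reactant end of the path at B3LYP-D3(BJ)/def2-SVP in the gas phase was 15.3 kcal/mol too low.

Do Si7-C2 and Si7-N8 change together or one after the other? At the transition state, Si7-C2 is further along than Si7-N8. Si7-C2 reaches half of its change at 28% of the stretch of the path in which the bonds change, and Si7-N8 reaches half of its change at 48% of that stretch. As for the sequence, the blind forecast that Si7-C2 would change before Si7-N8 along the path has the numbers leaning its way: they put Si7-C2 ahead, though not by enough on every measure for a firm call.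

Stay with Si7-N8 and Si7-C2 for one more point. At 99% of the stretch of the path in which the bonds change the electronic energy at B3LYP-D3(BJ)/def2-SVP in the gas phase is 13.8 kcal/mol above the minimum at the reactant end of the path, with Si7-N8 at 1.80 Å (bond order 0.75), Si7-C2 at 3.47 Å (0.03). At 99% of that stretch the path is not yet at its end: the energy there lies 6.0 kcal/mol above the minimum at the product end of the path. The calculation gives a reaction energy of 7.8 kcal/mol in electronic energy between the minima at the two ends of the path at B3LYP-D3(BJ)/def2-SVP in the gas phase. At this level the two ends lie further apart in energy than the forecaster guessed, with the product end higher. The blind forecast that the path would run in one stage holds: the path has a single stage.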